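Start with the bonds that have to be made and broken in `[CH2:6]=[S+:9][O-:8].C[C:3]#[C:1]c1ccccn1>>C[C:3]1=[C:1](c2ccccn2)[CH2:6][S:9][O:8]1`. C6-C1 and O8-C3 are the two new bonds, and no bond is drawn as breaking outright. As drawn, from left to right, this step is a 1,3-dipolar cycloaddition of a sulfine (a thiocarbonyl oxide) to an alkyne.

Now read the left side atom by atom. C6 is the methylene end of the sulfine, joined by a double bond to S9, which carries the positive charge. S9 also carries O8, which has the negative charge. In the other molecule, C1 and C3 are joined by a triple bond; C1 bears the pyridine ring and C3 bears the methyl group. On the right side, C6-S9 drops to a single bond, C1-C3 ends as a double bond, and C3, C1, C6, S9 and O8 stand in a ring of five atoms.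

Between the two sides lies a saddle point, and there the reacting atoms form a ring of five atoms. The saddle point and the minima on both sides were optimised at B3LYP-D3(BJ)/def2-SVP, and every other level in this case is a single point on those geometries. What is open? How high is the barrier? What becomes of that number when the basis set changes, and when the functional changes as well? Before any energy, you need the convention: the level is B3LYP-D3(BJ)/def2-SVP in the gas phase and the energies are given in electronic energy, unless something else is named; a barrier is counted from the separated molecules.

Let us take the shifts before the barriers themselves. Begin with the level whose name differs from the geometry's own in the basis set alone. What does that change do? In electronic energy in the gas phase, the change from B3LYP-D3(BJ)/def2-SVP to B3LYP-D3(BJ)/6-31G(d)//B3LYP-D3(BJ)/def2-SVP moves the barrier, counted from the separated molecules, by 0.1 kcal/mol, which counts as about the same.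

Now the name of the functional changes too, and three levels remain, which you take one basis set after another. Which way does the shift go with the basis set you have just seen? In electronic energy in the gas phase, the change from B3LYP-D3(BJ)/def2-SVP to M06-2X/6-31G(d)//B3LYP-D3(BJ)/def2-SVP raises the barrier, counted from the separated molecules, by 3.3 kcal/mol. What about the next basis set along? In electronic energy in the gas phase, the change from B3LYP-D3(BJ)/def2-SVP to M06-2X/6-311+G(d,p)//B3LYP-D3(BJ)/def2-SVP raises the barrier, counted from the separated molecules, by 4.6 kcal/mol. And the last of the three? In electronic energy in the gas phase, the change from B3LYP-D3(BJ)/def2-SVP to M06-2X/def2-TZVP//B3LYP-D3(BJ)/def2-SVP raises the barrier, counted from the separated molecules, by 10.6 kcal/mol.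

With the shifts in hand, what are the barriers themselves? Begin where the geometry was found: the calculation gives a barrier in electronic energy above the separated molecules at B3LYP-D3(BJ)/def2-SVP in the gas phase that comes to 9.3 kcal/mol. In the same order, next comes a barrier in electronic energy above the separated molecules at B3LYP-D3(BJ)/6-31G(d)//B3LYP-D3(BJ)/def2-SVP in the gas phase that comes to 9.2 kcal/mol. Then you have a barrier in electronic energy above the separated molecules at M06-2X/6-31G(d)//B3LYP-D3(BJ)/def2-SVP in the gas phase that comes to 12.6 kcal/mol. The following level brings a barrier in electronic energy above the separated molecules at M06-2X/6-311+G(d,p)//B3LYP-D3(BJ)/def2-SVP in the gas phase that comes to 13.9 kcal/mol. Last in the row stands a barrier in electronic energy above the separated molecules at M06-2X/def2-TZVP//B3LYP-D3(BJ)/def2-SVP in the gas phase that comes to 19.9 kcal/mol.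

Now look at the right side of the arrow. The ring is closed, the two new bonds stand, and the separated molecules of the left side are the comparison. What reaction energy does each level assign to the step? Keep the order of levels. The calculation arrives at a -68.8 kcal/mol reaction energy in electronic energy between the separate, relaxed molecules of the two sides at B3LYP-D3(BJ)/def2-SVP in the gas phase. Next you have a -67.2 kcal/mol reaction energy in electronic energy between the separate, relaxed molecules of the two sides at B3LYP-D3(BJ)/6-31G(d)//B3LYP-D3(BJ)/def2-SVP in the gas phase. Then comes a -71.9 kcal/mol reaction energy in electronic energy between the separate, relaxed molecules of the two sides at M06-2X/6-31G(d)//B3LYP-D3(BJ)/def2-SVP in the gas phase. The one after it carries a -65.5 kcal/mol reaction energy in electronic energy between the separate, relaxed molecules of the two sides at M06-2X/6-311+G(d,p)//B3LYP-D3(BJ)/def2-SVP in the gas phase. The row closes with a -54.6 kcal/mol reaction energy in electronic energy between the separate, relaxed molecules of the two sides at M06-2X/def2-TZVP//B3LYP-D3(BJ)/def2-SVP in the gas phase.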